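The forecaster thought at once of a cycloaddition in which a ring diene takes up an alkene bearing a cyano group. What follows can be read off the drawn structures. In the reaction `Cl[C:9]1=[CH:3]C[CH:2]=[CH:4]1.N#C[CH:6]=[CH2:1]>>N#C[C@@H:6]1[C@H:3]2C[C@H:2]([CH:4]=[C:9]2Cl)[CH2:1]1`, partner A is `Cl[C:9]1=[CH:3]C[CH:2]=[CH:4]1`, which bears C2, C3, C4 and C9, and partner B is `[CH2:1]=[CH:6]C#N`, which bears C1 and C6. The chlorine stands on C9, which is bonded to C3 and C4. The cyano group stands on C6, and C1 is a plain methylene end. The new bonds C3-C6 and C2-C1 form. They turn the five-membered carbocycle into a bridged bicyclic skeleton. At the saddle point the reacting atoms make up a ring of six atoms, and the approach treated is the endo one.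

The forecaster reasoned that the cyano group would make the alkene a good match for the diene. It reasoned that the diene, being part of a ring, should already have the shape needed for reaction, so that the main cost should be that of bringing two molecules together. The chlorine was thought to give and to take electron density at once, so its net effect on the barrier was expected to be small. From these points the forecaster inferred a barrier of the height that it judged typical for a cycloaddition of this kind. The forecaster argued that the chlorine should make the diene unsymmetrical, and that the two new bonds should therefore differ in length at the saddle point. It expected the bond to the methylene end to be the shorter of the two, and the bond to the carbon that bears the cyano group was expected to be the longer. The forecaster pictured both contacts as still long against their final values, and it concluded that the transition state would be early.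

The geometry comes before the energies. In the optimised saddle point there is a C3-C6 distance of 2.36 Å at the transition state; for this contact, the forecast of 2.32 Å for C3-C6 was 0.04 Å too short, which counts as a hit. The other new bond appears with a C2-C1 distance of 2.11 Å. The forecast of 2.18 Å for C2-C1 was 0.07 Å too long, which counts as a hit. At the end of the path the calculation finds a C3-C6 distance of 1.58 Å at the product end of the path and a C2-C1 distance of 1.56 Å.

How far has the bonding changed at the saddle point? As a convention for what follows, bond orders are Wiberg bond orders in the IAO basis and charges are IAO charges, at B3LYP-D3(BJ)/def2-SVP. Among the bonds drawn as double in the reactants, the analysis shows C3-C9 with a bond order of 1.43 at the transition state, C4-C2 with a bond order of 1.41 and C6-C1 with a bond order of 1.43. The bond between the two inner diene carbons is C9-C4 with a bond order of 1.37. For the new bonds, C3-C6 stands at 32% of its change in bond order, and C2-C1 stands at 45% of its change in bond order. Over the pair, the two forming bonds have made 38% of their change in bond order on average. On the position of the saddle point along the path, the blind forecast that the transition state would be early holds: the transition state is early. As to the flow of charge between the two molecules, partner A has given up 0.13 e of charge at the transition state.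

The frontier orbitals of the separate molecules come next: the gap from the HOMO of partner B to the LUMO of partner A at B3LYP-D3(BJ)/def2-SVP, 7.2 eV, is larger than the gap from the HOMO of partner A to the LUMO of partner B at B3LYP-D3(BJ)/def2-SVP, 4.4 eV.

The energies remain. Throughout, energies are given in free energy (low modes after Grimme, 1 M) at ωB97M-V/def2-TZVP//B3LYP-D3(BJ)/def2-SVP in the gas phase, unless something else is named, and a barrier is counted from the separated molecules. The climb can be split into what it costs to deform each molecule and what their contact returns: the 16.7 kcal/mol of electronic energy to distort partner A, the 9.6 kcal/mol of electronic energy to distort partner B and the electronic interaction energy of -16.3 kcal/mol between them add up to the barrier of 10.0 kcal/mol in electronic energy above the separated molecules at B3LYP-D3(BJ)/def2-SVP in the gas phase. Across the whole step the calculation gives a reaction energy of -14.0 kcal/mol in free energy (low modes after Grimme, 1 M) between the separate, relaxed molecules of the two sides at ωB97M-V/def2-TZVP//B3LYP-D3(BJ)/def2-SVP in the gas phase. The height that separates the two sides is a barrier in free energy (low modes after Grimme, 1 M) above the separated molecules at ωB97M-V/def2-TZVP//B3LYP-D3(BJ)/def2-SVP in the gas phase that comes to 29.0 kcal/mol. Set against this number, the blind forecast of 25.5 kcal/mol for the barrier in free energy (low modes after Grimme, 1 M) above the separated molecules at ωB97M-V/def2-TZVP//B3LYP-D3(BJ)/def2-SVP in the gas phase was 3.5 kcal/mol too low.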